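`C[C:5](=O)[O:2]/[C:7](C)=[N:4]/C1OCCO1>>C[C:5](=O)[N:4](C1OCCO1)[C:7](C)=[O:2]`

`COC/[N:4]=[C:7](\C)[O:2][C:5](C)=O>>COC[N:4]([C:7](C)=[O:2])[C:5](C)=O`

One class holds both reactions shown: taken from left to right as drawn, either one is a Mumm rearrangement.

One group is all that separates the two structures: the group on N4. In the 1,3-dioxolan-2-yl member, N4 carries a five-membered ring with two oxygens, bonded through the ring carbon that lies between those oxygens. In the methoxymethyl member, N4 carries a methylene carbon that bears a methoxy group.

On the left-hand side of each reaction stands one molecule in which N4 is double-bonded to C7. C7 also carries a methyl group and O2, and O2 is bonded to C5, the carbonyl carbon of an acetyl group. On the right-hand side stands an imide: N4 carries two acetyl groups, one through C5 and one through C7, and O2 is now the carbonyl oxygen on C7.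

For both reactions, the right-hand side has a new bond N4-C5, and O2-C5 is lost. C7-O2 rises to a double bond and C7-N4 drops to a single bond.

The changed group sits directly on N4 on both sides, so it stands on an atom whose bonds change. On the left-hand side N4 has two carbon neighbours, C7 and the group's attaching carbon; on the right-hand side it has three, with C5 as the new one.

A difference of 1.0 kcal/mol or less is too close to call; above that, the lower reaction energy is the more negative or less positive one; neither the level nor the medium changes: each number is a reaction energy at B3LYP-D3(BJ)/def2-SVP in the gas phase; reactants and products keep the structures optimised at B3LYP-D3(BJ)/def2-SVP, where their harmonic frequencies are computed as well; either member's reaction energy is a difference between the reactant and the product, each at its lowest located minimum: right-hand side less left-hand side; free energy is meant at 298.15 K, with each molecule as an ideal gas at 1 atm.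

In electronic energy, -16.4 kcal/mol is computed as the reaction energy of the 1,3-dioxolan-2-yl member, -20.4 kcal/mol as that of the methoxymethyl member; the difference comes to 4.0 kcal/mol, and the lower value belongs to the methoxymethyl member.

The 1,3-dioxolan-2-yl member has a reaction energy of -12.7 kcal/mol in free energy, the methoxymethyl member one of -18.0 kcal/mol; the two differ by 5.3 kcal/mol, with the methoxymethyl member the lower.

The difference, the methoxymethyl member's reaction energy less the 1,3-dioxolan-2-yl member's, is itself a reaction energy: that of a formal exchange, the methoxymethyl member's reaction run forwards and the 1,3-dioxolan-2-yl member's run backwards.

The shifts from electronic energy to free energy are +3.7 kcal/mol (the 1,3-dioxolan-2-yl member) and +2.4 kcal/mol (the methoxymethyl member); the difference was -4.0 kcal/mol and becomes -5.3 kcal/mol: a change of 1.3 kcal/mol.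

Within the class (136 counted pairs from 109 reactions), the median sizes are 1.6 kcal/mol for the shift of a reaction energy and 0.6 kcal/mol for the change of a difference; in eight pairs out of ten the change stays at 1.0 kcal/mol or less; for the 96 pairs that can be ranked in electronic energy, the ranking in free energy is the same in 91, reversed in none and too close to call in 5; that count includes this pair.

If the pair is a new one of this class, the difference in electronic energy is kept as the estimate in free energy, with 1.0 kcal/mol either way covering eight cases out of ten; of the 96 ranked pairs the ranking survives in 91; single reaction energies are shifted at least twice as much, 1.6 kcal/mol against 0.6 kcal/mol in the median; the accuracy of the harmonic treatment is not what these counts test.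

Held against that rule, this pair's difference changes by 1.3 kcal/mol, outside the rule's 1.0 kcal/mol; the ranking is the same both times: the methoxymethyl member lies lower in electronic energy and in free energy.

How often such an estimate holds was counted on some computed cases of the class; for further cases it may hold less often.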